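The structure is `c1c(ncc(Br)c1)NC(=O)CSc1cc[c:2](cc1)[NH:6][C:1]([CH:4]([Cl:5])Cl)=[O:7]`. At one end sits a bromine-bearing pyridine ring, whose amide nitrogen leads through a carbonyl group to a methylene carbon and a sulfur atom. The sulfur joins a benzene ring, and opposite it on that ring C2 carries N6. This nitrogen holds H6 and the acyl carbon C1, which bears O7 and the dichloromethyl carbon C4, with Cl5 among its chlorines. What happens here is a rotation about the carbon-nitrogen bond in an N-aryl amide. The moving part is C1-N6, with O7 and C4 on one side of it and H6 and C2 on the other. OrbMol v2 (a neural network potential) gave both geometries and energies.

A blind forecast came first, made from a note on the starting form, the drawing and the kind of step, with no number in view. The forecaster read C1-N6 as an amide bond whose partial double-bond character, supplied by the nitrogen lone pair, was lost on turning. The starting form seemed favoured, as an ortho ring hydrogen could touch O7 while the ring stayed nearly coplanar, and H6 could lean weakly toward Cl5 or its partner chlorine. At the end, the ring was pictured against the bulky dichloromethyl group, twisted and losing conjugation, while H6 gained nothing from O7 and lost its chlorine contact, which placed the end clearly higher than the start. The barrier was likened to that of an anilide: the ring competed for the lone pair and lowered it, the electron-withdrawing dichloromethyl group made the carbonyl hungrier and raised it, and regained ring conjugation at the saddle point offset part of the loss. At the transition state, C1-N6 was expected to stretch toward a single bond between a trigonal carbon and a nitrogen.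

Gas-phase electronic energy is meant, measured from the first minimum. The calculation locates a saddle point 18.3 kcal/mol above the start. A single starting conformer underlies the barrier. The guess for the barrier, 17.0 kcal/mol, proved 1.3 kcal/mol too low. The step ends 7.2 kcal/mol above its start, which leaves a barrier of 11.1 kcal/mol for the way back. For the end minus the start the guess stood at 5.0 kcal/mol, 2.2 kcal/mol too low. OrbMol v2 approximates ωB97M-V with def2-TZVPD.

The geometry follows the same three points. The side of O7 is held by C2 at the start and by H6 at the end. The dihedral angle O7-C1-N6-H6 runs from about 175° at the start to 67° at the saddle and to about 5° at the end. The dihedral angle O7-C1-N6-C2 reads -62° at the transition state, against about 10° at the start and about -175° at the end. At the saddle point both groups on N6 lean toward O7, one on each face of the carbonyl plane. C1-N6 is 1.44 Å at the saddle point, against 1.35 Å at the start and 1.37 Å at the end. The guess for the axis at the saddle point, 1.43 Å, came out 0.01 Å too short. C1-O7 is 1.19 Å in the transition structure, against 1.21 Å at the start and 1.21 Å at the end, and C1-C4 is 1.53 Å at all three points. The sum of the three bond angles at N6 moves from 359° through about 340° at the transition state to 360°. C2-N6 turns as well on the way, and the group joined through C1-C4 turns as well. The torsion N6-C1-C4-Cl5 reads -162° in the transition structure, against about 40° at the start and about -105° at the end. Only one of the two paths over the top was followed.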